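`C[C:6](=[CH2:8])[C:2](C=O)=[N+:3]=[N-:9]`

Which bonds have to be made and broken? C8-N9 is the bond to make, and it joins the two ends of the chain in `C[C:6](=[CH2:8])[C:2](C=O)=[N+:3]=[N-:9]>>C[C:6]1=[C:2](C=O)[N:3]=[N:9][CH2:8]1`. As drawn, from left to right, this step is a 1,5-electrocyclisation of a vinyldiazo compound to a 3H-pyrazole. What is the reactant? C8 is a terminal methylene, double-bonded to C6, which carries a methyl group and is joined to C2. C2 carries a formyl group and the diazo unit, with the formal positive charge on N3 and the formal negative charge on N9. Which bond breaks? None does, as drawn: C8-C6 and C2-N3 drop to single bonds and C6-C2 rises to a double bond. The new five-membered ring holds C6, C2, N3, N9 and C8; C8 is now a ring methylene, and the formal charges on N3 and N9 are gone. Barriers from the reactant at its lowest located minimum, in electronic energy, in the gas phase, on geometries optimised at B3LYP-D3(BJ)/def2-SVP. This step's barrier is 26.2 kcal/mol at B3LYP-D3(BJ)/def2-SVP and 26.3 kcal/mol at B3LYP-D3(BJ)/def2-TZVP: it moves by +0.1 kcal/mol. Computed alike, 99 steps of its class show a median move of +0.1 kcal/mol; eight of ten of those steps lie between -0.5 kcal/mol and +0.4 kcal/mol: this step lies inside that span. A small median move, +0.1 kcal/mol: the allowance is what to mind; take the barrier at B3LYP-D3(BJ)/def2-SVP of a next step computed alike and add the median of its class; the barrier at B3LYP-D3(BJ)/def2-TZVP should lie within 0.6 kcal/mol of that: no fewer than eight of ten counted steps lay within the allowance. The bare distance between this step's two barriers is 0.1 kcal/mol; the median puts the sum at 26.3 kcal/mol, a distance of 0.0 kcal/mol: within the allowance. This step belongs to the 99 steps counted.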